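Question: what happens to the bonds in `C[C@H:3]1[CH:7]=[C:1](c2ccccc2F)[CH2:9][S:5]1(=O)=O>>C/[CH:3]=[CH:7]\[C:1](c1ccccc1F)=[CH2:9].O=[S:5]=O`, and how high is the barrier of this step?

Start with the groups on the reacting atoms. C3 carries a methyl group and one hydrogen, and it is bonded to S5 and C7. C9 is a plain methylene, bonded to S5 and C1. C1 carries the fluorophenyl group and is double-bonded to C7. S5 carries two oxygens. The reactant is a five-membered ring. Comparing the two sides as drawn, C3-S5 breaks and C9-S5 breaks, while C3-C7 rises to a double bond, C1-C9 rises to a double bond and C7-C1 drops to a single bond. Sulfur leaves with its two oxygens as `O=S=O`, and `C=C(/C=C\C)c1ccccc1F` remains.

As drawn, from left to right, this step is a cheletropic loss of sulfur dioxide from a 3-sulfolene to a diene.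

From the structures the forecaster expected one pericyclic event without an intermediate. It reasoned that sulfur would leave as a neutral closed-shell molecule, so a single transition state should be enough. The forecaster expected C3-S5 to change before C9-S5, since a bond at a secondary carbon should be the weaker one. It reasoned that radical or cationic character would be better tolerated at C3 than at C9. The forecaster judged that a bond-breaking step somewhat uphill in energy would put the transition state near the middle of the path. The forecaster reasoned that the aryl group on C1 would lower the barrier slightly, since it would stand on no breaking bond.

What follows is electronic energy at B3LYP-D3(BJ)/def2-SVP in the gas phase wherever nothing else is named, with each barrier counted from the minimum at the reactant end of the path. By bond order is meant the Wiberg bond order in the IAO basis, by charge the IAO charge.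

Consider C3-S5 and C9-S5: at 25% of the stretch of the path in which the bonds change the electronic energy at B3LYP-D3(BJ)/def2-SVP in the gas phase is 16.7 kcal/mol above the minimum at the reactant end of the path, with C3-S5 at 2.18 Å (bond order 0.52), C9-S5 at 1.92 Å (0.67).

Where does the transition state lie? The transition state lies at 52% of the stretch of the path in which the bonds change. The blind forecast that the transition state would be central holds: the two breaking bonds have made 55% of their change in bond order at the transition state, on average: by that measure (under 40% early, over 60% late) it is central; where it lies on the way, in per cent of the stretch, is another measure.

Do the two carbon-sulfur bonds change together or one after the other? The blind forecast that C3-S5 would change before C9-S5 along the path has the numbers leaning for it: they put C3-S5 ahead, though not by enough on every measure for a firm call.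

Now the shape of the path. The forecast that the path would run in one stage holds: the path runs in one stage.

Return to C3-S5 and C9-S5: at 76% of the stretch of the path in which the bonds change the electronic energy at B3LYP-D3(BJ)/def2-SVP in the gas phase is 18.9 kcal/mol above the minimum at the reactant end of the path, with C3-S5 at 2.74 Å (bond order 0.08), C9-S5 at 2.46 Å (0.19). At 76% of that stretch the path is not yet at its end: the energy there lies 14.1 kcal/mol above the minimum at the product end of the path. The step has a reaction energy in electronic energy between the minima at the two ends of the path at B3LYP-D3(BJ)/def2-SVP in the gas phase that comes to 4.8 kcal/mol.

How high is the barrier? The calculation gives a barrier of 38.0 kcal/mol in electronic energy above the minimum at the reactant end of the path at ωB97M-V/def2-TZVP//B3LYP-D3(BJ)/def2-SVP in the gas phase. The path itself has a barrier of 24.1 kcal/mol in electronic energy above the minimum at the reactant end of the path at B3LYP-D3(BJ)/def2-SVP in the gas phase. The blind forecast of 37.0 kcal/mol for the barrier in electronic energy above the minimum at the reactant end of the path at B3LYP-D3(BJ)/def2-SVP in the gas phase was 12.9 kcal/mol too high. With the geometries unchanged, a better level, ωB97M-V/def2-TZVP, gives this step a reaction energy of +16.1 kcal/mol.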